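`N#Cc1ccc([C@@H:7]2[CH2:3][C:4](=O)[O:9]2)cc1>>N#Cc1ccc([CH:7]=[CH2:3])cc1.O=[C:4]=[O:9]`

`CCC[C@H:7]1[CH2:3][C:4](=O)[O:9]1>>CCC[CH:7]=[CH2:3].O=[C:4]=[O:9]`

Read from left to right, both reactions drawn here are of one class: each is a loss of carbon dioxide from a beta-lactone ([2+2] cycloreversion to an alkene).

Same in both: the lactone ring and what happens to it. Each reactant holds a four-membered ring of three carbons and one oxygen. Going round it: C7 carries the varied group and one hydrogen, C3 is a methylene, C4 is the carbonyl carbon with its exocyclic oxygen, and O9 is the ring oxygen, which closes back onto C7. Two ring bonds break, C3-C4 and C7-O9, in both reactions. No new bond appears between atoms that were apart: C3-C7 rises to a double bond, and O9-C4 rises to a double bond as well. The one change between the reactions is the group on C7. In the 4-cyanophenyl member it is a benzene ring joined to C7 through one ring carbon, with a cyano group at the para position. In the propyl member it is a straight chain of three carbons. Either way the group sits directly on C7, a reacting atom that gives up its bond to O9. Each reaction gives carbon dioxide, made of C4, O9 and the carbonyl oxygen, plus an alkene with its double bond at C3-C7, a terminal methylene at C3 and the varied group on C7.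

Two barriers that lie 1.0 kcal/mol or less apart count as too close to call; each structure is optimised at B3LYP-D3(BJ)/def2-SVP, and the harmonic frequencies are computed on it at the same level; the two barriers have the same kind of zero: the reactant at its lowest located minimum; the level B3LYP-D3(BJ)/def2-SVP and the gas phase apply to every barrier here; for the free energies every molecule counts as an ideal gas at 1 atm and 298.15 K.

The barriers in electronic energy are 34.0 kcal/mol for the 4-cyanophenyl member and 36.0 kcal/mol for the propyl member; the gap is 2.0 kcal/mol, and the lower barrier is the 4-cyanophenyl member's.

In free energy the barrier is 31.0 kcal/mol for the 4-cyanophenyl member and 32.6 kcal/mol for the propyl member, a gap of 1.6 kcal/mol with the 4-cyanophenyl member as the lower.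

The 4-cyanophenyl member's barrier moves by -3.0 kcal/mol from electronic energy to free energy, the propyl member's by -3.4 kcal/mol; the gap, the propyl member's barrier less the 4-cyanophenyl member's, goes from +2.0 kcal/mol to +1.6 kcal/mol: a move of 0.4 kcal/mol.

For the 196 pairs counted in this class, which 106 reactions make up, a barrier's move has a median size of 3.1 kcal/mol, a gap's move one of 0.3 kcal/mol, and eight of ten gaps move by no more than 0.7 kcal/mol; counted over the 151 pairs whose gap is called in electronic energy: the same order in free energy in 142, the other order in none, too close to call in 9; this pair is among those counted.

If a further pair of this class is in question, the estimate of the gap in free energy is the gap in electronic energy, to within 0.7 kcal/mol in eight cases of ten; a barrier by itself moves by 3.1 kcal/mol in the median, at least twice as far as a gap (0.3 kcal/mol); how true the harmonic treatment is lies outside these numbers.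

With 0.4 kcal/mol, the move of this pair's gap lies within the allowance of 0.7 kcal/mol; the order of the two holds, with the 4-cyanophenyl member the lower in electronic energy as in free energy.

How often such an estimate holds was counted on some computed cases of the class; for further cases it may hold less often.

On the same geometries the more reliable ωB97M-V/def2-TZVP gives electronic barriers of 41.2 kcal/mol for the 4-cyanophenyl member and 40.5 kcal/mol for the propyl member. By those values the two barriers are too close to rank. In free energy, by the same corrections as above, they become 38.2 kcal/mol for the 4-cyanophenyl member and 37.1 kcal/mol for the propyl member, so there the propyl member has the lower barrier, the reverse of the order found above.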